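Note to self: fluoroketene plus propanal. In `O=[C:4]=[CH:3]F`, C3 carries the fluorine and one hydrogen and is double bonded to C4; C4 has its other double bond to an oxygen and carries no further substituent. In `CC[CH:6]=[O:9]`, C6 carries the ethyl group and one hydrogen and is double bonded to O9. So the fluorine stands directly on one reacting carbon of the ketene, and the ethyl group stands directly on the aldehyde carbon.

Now the product: `CC[C@H:6]1[O:9][C:4](=O)[C@H:3]1F`. It has a four-membered ring. Walking round that ring: C6 to C3, C3 to C4, C4 to O9, O9 back to C6. The fluorine is still on C3, the ethyl group is still on C6, and C4 keeps its exocyclic oxygen as a carbonyl group.

Comparing the two ends, two bonds form: C3-C6 and C4-O9. C3-C4 drops to a single bond, and C6-O9 drops to a single bond. All four changing bonds are ring bonds of the product.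

For how far each bond has got I use bond orders: by bond order is meant the Wiberg bond order in the IAO basis. What is there to settle? Where on the path does the transition state lie? How high is the barrier? Which of the two new bonds has come further at the transition state? Where does each new bond reach the middle of its change? And does the path run through one stage or several?

Convention for the energies from here on: unless something else is named, an energy here is an electronic energy at B3LYP-D3(BJ)/def2-SVP in the gas phase, and a barrier is counted from the complex of the two partners.

The atom pairs to watch are C3 with C6 and C4 with O9, the two pairs that end up bonded in the ring. In the calculation, 1% into the stretch of the path in which the bonds change, the electronic energy at B3LYP-D3(BJ)/def2-SVP in the gas phase stands at 6.5 kcal/mol above the complex of the two partners; C3-C6 is 2.87 Å long (bond order 0.01), C4-O9 is 2.16 Å long (0.12).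

Next stop is the top of the profile, with the eye on the same two atom pairs. Along the computed path, 42% into that stretch the energy stands at 18.5 kcal/mol; C3-C6 is 2.48 Å long (bond order 0.29), C4-O9 is 1.59 Å long (0.62).

For this step the calculation gives a barrier of 18.5 kcal/mol in electronic energy above the complex of the two partners at B3LYP-D3(BJ)/def2-SVP in the gas phase. Right beside it belongs a barrier of 21.2 kcal/mol in electronic energy above the complex of the two partners at ωB97M-V/def2-TZVP//B3LYP-D3(BJ)/def2-SVP in the gas phase.

On position, the transition state comes at 42% of the stretch of the path in which the bonds change, and judged by how far the bond changes have come, the transition state is central.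

Back to the two new bonds: at the transition state, C3-C6 is less advanced than C4-O9.

Now each new bond on its own. C4-O9 reaches half of its change at 37% of the stretch of the path in which the bonds change. C3-C6 reaches half of its change at 56% of that stretch.

For the shape of the whole profile, the path runs in one stage.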